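Notes to self, one step: `C[N:3](N)[CH3:9].N/[CH:2]=[CH:4]\N>>C[N:3](N)[C@@H:4](N)[C@@H:2](N)[CH3:9]`.

The forecaster thought of this as a carbon-carbon double bond inserting into a carbon-nitrogen single bond. Reading the drawing: N3 carries an amino group, a methyl group and the methyl carbon C9, while C2 and C4 each carry an amino group. C9-C2 forms, N3-C4 forms, C9-N3 breaks, and C4-C2 drops to a single bond. The reacting atoms C9, N3, C4 and C2 make a ring of four atoms at the transition state.

The forecaster pictured a substitution at C9 with the pi bond as the nucleophile and N3 as the leaving group. It thought such an addition across a pi bond orbitally disfavoured. It expected the methyl carbon to need a flattened shape with partial bonds on both sides. The forecaster reasoned that the amino groups on C2 and C4 would help the pi system push onto C9. It argued that the amino group on N3 would make N3 a somewhat better leaving group, and it thought the same group would weaken the attack of N3 on C4. The forecaster judged that these effects would partly cancel. It concluded that the barrier would sit below that of an unactivated methyl transfer.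

For the shape of the saddle point, the forecaster reasoned that a strong carbon-carbon bond and a new carbon-nitrogen bond would replace a carbon-nitrogen bond and a weaker pi bond. It expected an exothermic reaction. It concluded that the transition state should not be late. It expected the methyl to sit almost symmetrically between N3 and C2. The forecaster concluded that the transition state would be central.

Now the calculation. Partner A is `C[N:3]([CH3:9])N`, which bears N3 and C9, and partner B is `N/[CH:2]=[CH:4]\N`, which bears C2 and C4. Partner B has the HOMO of partner B at -4.6 eV at B3LYP-D3(BJ)/def2-SVP and partner A has the HOMO of partner A at -5.9 eV at B3LYP-D3(BJ)/def2-SVP. The gap from the HOMO of partner A to the LUMO of partner B at B3LYP-D3(BJ)/def2-SVP, 7.2 eV, is larger than the gap from the HOMO of partner B to the LUMO of partner A at B3LYP-D3(BJ)/def2-SVP, 5.8 eV. The path runs in one stage. The saddle point carries a single imaginary frequency of 544i cm-1.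

Heights now. The level is B3LYP-D3(BJ)/def2-SVP in the gas phase and the energies are given in electronic energy, unless something else is named; a barrier is counted from the separated molecules. One cross-check gives a barrier of 83.9 kcal/mol in electronic energy above the separated molecules at M06-2X/def2-TZVP//B3LYP-D3(BJ)/def2-SVP in the gas phase. A second cross-check gives a barrier of 83.2 kcal/mol in electronic energy above the separated molecules at ωB97M-V/def2-TZVP//B3LYP-D3(BJ)/def2-SVP in the gas phase. The reference figure is a barrier of 77.4 kcal/mol in electronic energy above the separated molecules at B3LYP-D3(BJ)/def2-SVP in the gas phase. The blind forecast of 55.0 kcal/mol for the barrier in electronic energy above the separated molecules at B3LYP-D3(BJ)/def2-SVP in the gas phase lies 22.4 kcal/mol under the calculated value.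

On to the methyl in flight. The new bond on the alkene side finishes up with a C9-C2 distance of 1.52 Å at the product end of the path, and the saddle point has a C9-C2 distance of 2.39 Å at the transition state. The forecast of 2.20 Å for C9-C2 is 0.19 Å shorter than the calculated value.

On the leaving side the path begins with a C9-N3 distance of 1.46 Å at the reactant end of the path and reaches a C9-N3 distance of 1.94 Å at the transition state. The forecast of 2.10 Å for C9-N3 is 0.16 Å longer than the calculated value.

The remaining bond has an N3-C4 distance of 1.56 Å and goes on to an N3-C4 distance of 1.47 Å at the product end of the path. C9-N3 at the transition state, 1.94 Å, is longer than N3-C4, 1.56 Å.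

Last question: what does the saddle point look like as a whole? Bond orders are Wiberg bond orders in the IAO basis and charges are IAO charges. The optimised structure has a C9-C2 bond order of 0.42 at the transition state, an N3-C4 bond order of 0.81 and a C9-N3 bond order of 0.50. The old double bond stands at a C4-C2 bond order of 1.05. Along the path C9-C2 lags behind N3-C4, and along the path C9-N3 lags behind N3-C4. The imaginary mode has its own split. Of the stretching of the three forming and breaking bonds in the imaginary mode, C9-N3 makes up 67%, and of the stretching of the three forming and breaking bonds in the imaginary mode, C9-C2 makes up 22%. Bond by bond, C9-C2 has made 42% of its change in bond order at the transition state, N3-C4 has made 83% of its change in bond order and C9-N3 has made 51% of its change in bond order. The three forming and breaking bonds have made 59% of their change in bond order on average. The blind forecast that the transition state would be central holds: the saddle point is central.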